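The bonds to be made and broken are read from the labels of `CC(=O)OC[C:7]1=[C:2](C)[N:8](C)[C:1](=[O:5])[C:10]1=[O:6]>>CC(=O)OC[C:7](/[C:2](C)=[N:8]/C)=[C:10]=[O:6].[C-:1]#[O+:5]`.

The step drawn here, read from left to right, is a loss of carbon monoxide from a pyrrole-2,3-dione to an imidoylketene.

What does the reactant hold? Its five-membered ring runs through C7, C2, N8, C1 and C10. C7 and C2 share the one carbon-carbon double bond of the ring. C1 and C10 are neighbouring carbonyl carbons, C1 carrying O5 and C10 carrying O6. N8 links C2 to C1 and bears a methyl group, and C2 bears a methyl group of its own. C7 bears a methylene group whose oxygen belongs to an acetate ester; none of the bonds in this side chain changes.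

Which bonds are broken, and which are made? N8-C1 and C1-C10 break, and both of them are ring bonds ending at C1. No bond forms between atoms that were apart in the reactant. C1 has three neighbours as drawn: N8, C10 and O5. With the two ring bonds gone, O5 is its one remaining neighbour, and the ring is open.

What happens to the bonds that stay? N8-C2 rises to a double bond. C7-C2 drops to a single bond. C10-C7 rises to a double bond. C1-O5 rises to a triple bond.

What is new in the products? The larger product is an open chain with two new groupings: an imine at C2 and N8, and a ketene at C7, C10 and O6. The smaller one is carbon monoxide, drawn with a formal negative charge on C1 and a formal positive charge on O5.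

Both barriers count from the reactant at its lowest located minimum, at B3LYP-D3(BJ)/def2-SVP in the gas phase, with geometries and harmonic frequencies of that level; in this class one molecule passes through the saddle point.

Zero-point energy is what a molecule's vibrations keep at absolute zero; a barrier takes in its change from starting point to saddle point.

A correction of -3.4 kcal/mol leads from 51.0 kcal/mol in electronic energy to 47.6 kcal/mol with zero-point energy.

Over 176 counted reactions of the class: a median of -3.5 kcal/mol, -3.7 kcal/mol to -3.2 kcal/mol for four in five.

For a further reaction of the class: its electronic barrier less 3.5 kcal/mol, margin 0.3 kcal/mol: enough in at least four of five counted reactions.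

51.0 kcal/mol less 3.5 kcal/mol leaves 47.5 kcal/mol; computed: 47.6 kcal/mol; the gap, 0.1 kcal/mol, lies inside the margin.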